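Bonds to make and break in `C[c:8]1[c:9](O)[cH:4][nH][c:7]1O>>C[C:8]1=[C:9](O)[CH:4]2N[C:7]12O`: C7-C4 has to form, and no bond breaks as drawn, so the rest of the change lies in how the double bonds are placed. What is called its class here: steps of two public data sets, computed anew, whose bonds form, break and change in order between the same elements and in the same pattern as this one's.

The reactant, `C[c:8]1[c:9](O)[cH:4][nH][c:7]1O`, is a neutral substituted pyrrole: a five-membered ring of four carbons and one nitrogen, and the nitrogen carries a hydrogen. Going round the ring from that nitrogen, the atoms are C7, C8, C9 and C4, and then the nitrogen again. C7 bears a hydroxyl group, C8 a methyl group, C9 another hydroxyl group and C4 a hydrogen. Written with localised double bonds, the ring has one double bond between C7 and C8 and one between C9 and C4, with a single bond between C8 and C9. C7 and C4 are the two ring carbons attached to the nitrogen, so the two atoms that have to bond are already linked through it.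

C7-C4 forms across the ring. C7-C8 drops to a single bond, C9-C4 drops to a single bond, and C9-C8 rises to a double bond. This all happens inside one molecule, and reactant and product have the same formula.

The product, `C[C:8]1=[C:9](O)[CH:4]2N[C:7]12O`, is bicyclic. The new C7-C4 bond is shared by a three-membered ring of C7, C4 and the nitrogen and a four-membered ring of C7, C8, C9 and C4, and that four-membered ring holds the double bond. C7 now bears its hydroxyl group, and C4 its hydrogen, at the fusion of the two rings.

Counted from the minimum at the reactant end of the path: electronic energies, gas phase, geometries from B3LYP-D3(BJ)/def2-SVP throughout. 82.7 kcal/mol at M06-2X/def2-TZVP, 81.1 kcal/mol at ωB97M-V/def2-TZVP: this step's barrier moves by -1.6 kcal/mol between the two. Among the 60 steps of its class computed alike the median move is -1.2 kcal/mol; between -1.9 kcal/mol and -0.7 kcal/mol lie eight of ten: this step lies inside that span. For a next step of this class computed alike: add the class's median to the barrier at M06-2X/def2-TZVP and allow for 0.7 kcal/mol: in eight of ten or more of these steps the sum lay that near the barrier at ωB97M-V/def2-TZVP. On this step itself 82.7 kcal/mol with the median added gives 81.5 kcal/mol, 0.4 kcal/mol from the 81.1 kcal/mol at ωB97M-V/def2-TZVP: within that allowance; with nothing added the two barriers lie 1.6 kcal/mol apart; this step is one of the 60 steps counted.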